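The question is how high the barrier of the step `O=[C:11]1[O:3][C@H:10]2[CH:4]=[CH:5][C@:6]1(Cl)[CH:9]=[C:8]2c1ccc(C(F)(F)F)cc1>>O=[C:11]=[O:3].FC(F)(F)c1ccc(-[c:8]2[cH:10][cH:4][cH:5][c:6](Cl)[cH:9]2)cc1` is, and which number that word stands for.

Begin with the structures. A lactone bridge joins the two bridgeheads of the bicycle: the carbonyl carbon C11 is bonded to C6, and the ring oxygen O3 is bonded to C10. C6 carries the chlorine atom. C10 carries a hydrogen atom, and its neighbour C8 carries the phenyl ring with the trifluoromethyl group. Two carbon bridges complete the bicycle: C5 and C4 run from C6 to C10, and C9 and C8 do the same. As drawn, two bonds break, C6-C11 and C10-O3, and O3-C11 rises to a double bond. C11 and O3 leave as carbon dioxide. The remaining ring carbons make up the benzene ring of the second product, where C9 stands between C6, with its chlorine atom, and C8, with its aryl group.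

As drawn, from left to right, this step is a retro-Diels-Alder loss of carbon dioxide from the bicyclic adduct of a 2-pyrone and an alkyne.

Three questions stand open. How high is the saddle point? From which point is its height counted? How far does that height move between levels of theory and between media?

Throughout, the level is ωB97M-V/def2-TZVP//B3LYP-D3(BJ)/def2-SVP in the gas phase and the energies are given in electronic energy, unless something else is named; a barrier is counted from the reactant at its lowest located minimum. On that footing, the step has a barrier of 19.1 kcal/mol in electronic energy above the reactant at its lowest located minimum at ωB97M-V/def2-TZVP//B3LYP-D3(BJ)/def2-SVP in the gas phase.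

A single molecule enters this step, so the count begins from that one molecule. The minimum at the reactant end of the path is a starting point of its own, and the calculation finds there a barrier of 19.1 kcal/mol in electronic energy above the minimum at the reactant end of the path at ωB97M-V/def2-TZVP//B3LYP-D3(BJ)/def2-SVP in the gas phase.

The next variable is the level of theory. Keeping the structures of the saddle point and of the minima on both sides as B3LYP-D3(BJ)/def2-SVP gave them, the barrier in electronic energy above the reactant at its lowest located minimum in the gas phase is 14.5 kcal/mol at B3LYP-D3(BJ)/def2-SVP, 14.2 kcal/mol at B3LYP-D3(BJ)/6-31G(d), 19.0 kcal/mol at M06-2X/6-311+G(d,p), 19.5 kcal/mol at ωB97X-D/def2-SVP and 19.1 kcal/mol at ωB97M-V/def2-TZVP.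

Each of these levels can also be set against the one that gave the geometries. Within the same functional, in electronic energy in the gas phase, the change from B3LYP-D3(BJ)/def2-SVP to B3LYP-D3(BJ)/6-31G(d)//B3LYP-D3(BJ)/def2-SVP moves the barrier, counted from the reactant at its lowest located minimum, by 0.3 kcal/mol, which counts as about the same. For the second comparison, in electronic energy in the gas phase, the change from B3LYP-D3(BJ)/def2-SVP to M06-2X/6-311+G(d,p)//B3LYP-D3(BJ)/def2-SVP raises the barrier, counted from the reactant at its lowest located minimum, by 4.5 kcal/mol. For the third, in electronic energy in the gas phase, the change from B3LYP-D3(BJ)/def2-SVP to ωB97X-D/def2-SVP//B3LYP-D3(BJ)/def2-SVP raises the barrier, counted from the reactant at its lowest located minimum, by 5.0 kcal/mol.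

The medium comes last. For the first continuum model, going from the gas phase to a conductor-like polarizable continuum model of acetonitrile at B3LYP-D3(BJ)/def2-SVP, in electronic energy, moves the barrier, counted from the reactant at its lowest located minimum, by 0.2 kcal/mol, which counts as about the same. With the second model of that solvent, going from the gas phase to the SMD (solvation model based on density) continuum model of acetonitrile at B3LYP-D3(BJ)/def2-SVP, in electronic energy, moves the barrier, counted from the reactant at its lowest located minimum, by 0.1 kcal/mol, which counts as about the same. Turning to another solvent, going from the gas phase to a conductor-like polarizable continuum model of toluene at B3LYP-D3(BJ)/def2-SVP, in electronic energy, moves the barrier, counted from the reactant at its lowest located minimum, by 0.1 kcal/mol, which counts as about the same. With its second model, going from the gas phase to the SMD (solvation model based on density) continuum model of toluene at B3LYP-D3(BJ)/def2-SVP, in electronic energy, moves the barrier, counted from the reactant at its lowest located minimum, by 0.0 kcal/mol, which counts as about the same.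

Where does the step lead? It ends at carbon dioxide and the substituted benzene ring. The step shows a -56.9 kcal/mol reaction energy in electronic energy between the minima at the two ends of the path at B3LYP-D3(BJ)/def2-SVP in the gas phase. The calculation also gives a -51.3 kcal/mol reaction energy in electronic energy between the minima at the two ends of the path at ωB97M-V/def2-TZVP//B3LYP-D3(BJ)/def2-SVP in the gas phase.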